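`COC(=O)C[S:6][O:2][CH2:4][C:8]#[CH:7]`

The ring in which the bonds change has five atoms, S6, O2, C4, C8 and C7, and it belongs to this step: `COC(=O)C[S:6][O:2][CH2:4][C:8]#[CH:7]>>COC(=O)C[S@@:6]([CH:7]=[C:8]=[CH2:4])=[O:2]`. As drawn, from left to right, this step is a [2,3]-sigmatropic rearrangement of a propargylic sulfenate to an allenyl sulfoxide. Reading the two sides, C7-S6 forms and C4-O2 breaks. The chain of carbons stays in place but is now attached to sulfur through its other end. O2-S6 rises to a double bond, and C8-C4 gains double-bond character. C7-C8 is drawn triple on the left and double on the right. The ester arm on sulfur stays as it was drawn.

How high is the saddle point on the way from the left side to the right? Which number is meant by "the barrier", and from which point is it counted?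

For the numbers that come, unless something else is named, an energy here is an electronic energy at ωB97M-V/def2-TZVP on geometries from B3LYP-D3(BJ)/def2-SVP in the gas phase, and a barrier is counted from the reactant at its lowest located minimum. On that footing the step has a barrier of 21.8 kcal/mol in electronic energy above the reactant at its lowest located minimum at ωB97M-V/def2-TZVP//B3LYP-D3(BJ)/def2-SVP in the gas phase.

Now the kinds of energy, one at a time. Zero-point energy comes next, with a barrier of 20.5 kcal/mol in electronic energy with zero-point energy above the reactant at its lowest located minimum at ωB97M-V/def2-TZVP//B3LYP-D3(BJ)/def2-SVP in the gas phase. The enthalpy of activation is the enthalpy of the transition state minus the enthalpy of the reactant. For this step the calculation has a barrier of 20.0 kcal/mol in enthalpy above the reactant at its lowest located minimum at ωB97M-V/def2-TZVP//B3LYP-D3(BJ)/def2-SVP in the gas phase. Put as a shift, going from electronic energy to enthalpy at B3LYP-D3(BJ)/def2-SVP in the gas phase lowers the barrier, counted from the reactant at its lowest located minimum, by 1.8 kcal/mol.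

Free energy is the number a synthetic chemist reaches for, and here it comes to a barrier of 22.5 kcal/mol in free energy (harmonic, 1 atm) above the reactant at its lowest located minimum at ωB97M-V/def2-TZVP//B3LYP-D3(BJ)/def2-SVP in the gas phase. As a shift, going from electronic energy to free energy (harmonic, 1 atm) at B3LYP-D3(BJ)/def2-SVP in the gas phase moves the barrier, counted from the reactant at its lowest located minimum, by 0.7 kcal/mol, which counts as about the same. A different treatment of the low modes brings a barrier of 21.5 kcal/mol in free energy (low modes after Grimme, 1 atm) above the reactant at its lowest located minimum at ωB97M-V/def2-TZVP//B3LYP-D3(BJ)/def2-SVP in the gas phase. As a shift, going from electronic energy to free energy (low modes after Grimme, 1 atm) at B3LYP-D3(BJ)/def2-SVP in the gas phase moves the barrier, counted from the reactant at its lowest located minimum, by 0.3 kcal/mol, which counts as about the same.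

The standard state is the last item among the kinds of energy. With the other standard state, the harmonic treatment has a barrier of 22.5 kcal/mol in free energy (harmonic, 1 M) above the reactant at its lowest located minimum at ωB97M-V/def2-TZVP//B3LYP-D3(BJ)/def2-SVP in the gas phase. The treatment of the low modes, in turn, has a barrier of 21.5 kcal/mol in free energy (low modes after Grimme, 1 M) above the reactant at its lowest located minimum at ωB97M-V/def2-TZVP//B3LYP-D3(BJ)/def2-SVP in the gas phase.

What about the starting point of the count? This step involves one molecule, with two ends to its path. The minimum at the reactant end is a starting point of its own, and from there the step has a barrier of 21.8 kcal/mol in electronic energy above the minimum at the reactant end of the path at ωB97M-V/def2-TZVP//B3LYP-D3(BJ)/def2-SVP in the gas phase.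

Where does the step lead? The step ends with a reaction energy of -3.7 kcal/mol in electronic energy between the minima at the two ends of the path at ωB97M-V/def2-TZVP//B3LYP-D3(BJ)/def2-SVP in the gas phase. The calculation also holds a reaction energy of 4.2 kcal/mol in electronic energy between the minima at the two ends of the path at B3LYP-D3(BJ)/def2-SVP in the gas phase.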